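Which bonds change when this aldehyde meets this nitrogen-bearing alcohol, and how high is the barrier of the step?

Start with the drawing, `NC[CH:8]=[O:2].C[NH:7][CH2:3]O>>C/[N:7]=[CH:3]\O.NC[CH2:8][OH:2]`: in `NC[CH:8]=[O:2]` the aldehyde carbon C8 bears an aminomethyl group and one hydrogen, and in `C[NH:7][CH2:3]O` the carbon C3 bears a hydroxyl group and two hydrogens, H3 among them, beside N7, which bears a methyl group and H7. This step is classed by the bonds that change in it: a carbon-hydrogen bond forms, a hydrogen-oxygen bond forms, a carbon-hydrogen bond breaks, a hydrogen-nitrogen bond breaks, a carbon-nitrogen single bond becomes a double bond and a carbon-oxygen double bond becomes a single bond; the other members are steps that start from two molecules, taken from a public data set and computed anew, that share this pattern. Membership goes by the changing bonds and by which of them share an atom, not by what else the molecules bear; the largest member has 9 non-hydrogen atoms.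

Now let us go through the reacting atoms one pair at a time. The aldehyde brings C8 and O2, joined by a double bond. Its partner brings C3 and N7, joined by a single bond. H3 passes from C3 to C8: H3-C3 breaks and C8-H3 forms. H7 passes from N7 to O2: H7-N7 breaks and O2-H7 forms. In the same step C3-N7 rises to a double bond and C8-O2 drops to a single bond. At the saddle point the reacting atoms C8, O2, H7, N7, C3 and H3 form a ring of six atoms. In `C/[N:7]=[CH:3]\O` N7 now bears no hydrogen and C3 bears one; in `NC[CH2:8][OH:2]` C8 now carries the former H3 and O2 has become a hydroxyl oxygen carrying the former H7.

On geometries from B3LYP-D3(BJ)/def2-SVP throughout: electronic energies in the gas phase, with barriers from the separated molecules. Between B3LYP-D3(BJ)/def2-SVP and ωB97M-V/def2-TZVP this step's barrier moves by +9.3 kcal/mol: from 23.6 kcal/mol to 32.9 kcal/mol. Its class, 47 steps computed alike, has a median of +9.7 kcal/mol for that change, with eight of ten from +8.6 kcal/mol to +10.5 kcal/mol: this step lies inside that span. The rule to carry over to a next step of this class computed alike: barrier at B3LYP-D3(BJ)/def2-SVP plus the class's median gives the barrier at ωB97M-V/def2-TZVP, within 1.1 kcal/mol for eight of ten or more of the steps counted. If nothing is added, this step's barrier at B3LYP-D3(BJ)/def2-SVP is 9.3 kcal/mol off the one at ωB97M-V/def2-TZVP; the class's median added gives a sum of 33.3 kcal/mol, 0.4 kcal/mol away: within the allowance. This step belongs to the 47 steps counted.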